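The forecaster thought at once of the ring of six atoms that links the two structures. The reaction as drawn is `CCOC(=O)/[CH:2]=[CH:1]/[C:5](C)(C)[O:6][C:3]#[N:4]>>CCOC(=O)[C@@H:2]([CH:1]=[C:5](C)C)[N:4]=[C:3]=[O:6]`. As drawn, from left to right, this step is a [3,3]-sigmatropic rearrangement of an allylic cyanate or thiocyanate to an isocyanate or isothiocyanate. In the reactant, C3 is joined to O6 by a single bond and to N4 by a triple bond. The ester group stands on C2, and two methyl groups stand on C5. The atoms C2, C1, C5, O6, C3 and N4 make up the ring. O6-C5 breaks and N4-C2 forms. C5-C1 rises to a double bond, and C1-C2 drops to a single bond. At the other end of the ring, C3-O6 rises to a double bond and N4-C3 drops to a double bond.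

The forecaster reasoned that the two methyl groups would make the breaking bond a tertiary one. Loosening that bond should build positive character at C5, and the methyl groups should stabilise it. The forecaster mistakenly thought that the ester group would make C2 a good site for the incoming nitrogen, though a conjugated ester makes the far alkene carbon, C1, the electrophilic one. In the forecaster's view, the ester should also leave C2 the electron-poorer end of the forming bond. O6-C5 should therefore be stretched past its normal single-bond length, while N4-C2 should still be long and partly made. The forecaster expected the isocyanate to be much more stable than the cyanate. The forecaster judged the cyclic geometry easy to reach from a flexible reactant. Both points should keep the barrier down. The transition state should then come early and resemble the reactant, with only partial reorganisation of the bonds.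

Now the energies. Unless the sentence names something else, read every energy as electronic energy with zero-point energy at PBE0-D3(BJ)/def2-TZVP on geometries from B3LYP-D3(BJ)/def2-SVP in the gas phase and every barrier as measured from the reactant at its lowest located minimum. Across the whole step the calculation has a -25.3 kcal/mol reaction energy at PBE0-D3(BJ)/def2-TZVP//B3LYP-D3(BJ)/def2-SVP in the gas phase, in electronic energy with zero-point energy, between the reactant and the product, each at its lowest located minimum. For the climb it gives a 13.5 kcal/mol barrier at PBE0-D3(BJ)/def2-TZVP//B3LYP-D3(BJ)/def2-SVP in the gas phase, in electronic energy with zero-point energy, above the reactant at its lowest located minimum. The blind forecast of 21.5 kcal/mol for the barrier in electronic energy with zero-point energy above the reactant at its lowest located minimum at PBE0-D3(BJ)/def2-TZVP//B3LYP-D3(BJ)/def2-SVP in the gas phase came out 8.0 kcal/mol too high.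

Next come the geometries. The breaking bond appears as O6-C5 at 1.50 Å at the reactant end of the path and as O6-C5 at 2.12 Å at the transition state. The forecast of 1.95 Å for O6-C5 came out 0.17 Å too short. The forming bond runs between N4-C2 at 1.43 Å at the product end of the path and N4-C2 at 2.50 Å at the transition state. The forecast of 2.30 Å for N4-C2 came out 0.20 Å too short.

The electronic structure of the saddle point comes next. Charges are IAO charges and bond orders are Wiberg bond orders in the IAO basis, at B3LYP-D3(BJ)/def2-SVP. The optimised structure has N4-C2 with a bond order of 0.14 at the transition state and O6-C5 with a bond order of 0.27. Around the ring stand C3-O6 with a bond order of 1.52 and C5-C1 with a bond order of 1.31, and beside them N4-C3 with a bond order of 2.38 and C1-C2 with a bond order of 1.58. The cyanate nitrogen carries -0.32 e on N4 at the reactant end of the path and -0.42 e on N4 at the transition state. The cyanate oxygen carries -0.31 e on O6 at the reactant end of the path and -0.41 e on O6 at the transition state.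

What remains is the course of the path. Along the path the bonds change in one stage. Along the path O6-C5 changes before N4-C2. At the transition state, O6-C5 is further along than N4-C2, and the calculation assigns a synchronicity of 0.35 at the transition state. How far have the two bonds come? O6-C5 stands at 66% of its change in bond order at the transition state, and N4-C2 stands at 14% of its change in bond order. The two forming and breaking bonds have made 40% of their change in bond order on average. The blind forecast that the transition state would be early does not hold: the saddle point is central.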